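`NC(=O)[C@@H:4]1[NH:7][CH2:1]1`

Three bonds carry this step: C1-H4 forms, C4-H4 breaks, and C4-C1 breaks. The starting material is `NC(=O)[C@@H:4]1[NH:7][CH2:1]1`, a three-membered ring made of C4, N7 and C1, with a primary amide group hanging on C4. C4 also bears H4, and C1 is a methylene carbon. The product is `NC([O-])=[C:4]=[NH+:7][CH3:1]`. Reading the two drawings side by side, H4 leaves C4 and ends up on C1, which turns the methylene carbon into a methyl group on N7. The ring opens at C4-C1, while N7 stays attached to both carbons. In the product drawing C4 has a double bond to N7 and another to the amide carbon; N7 carries a formal positive charge and the amide oxygen a formal negative one. C4-N7, drawn single in the ring, rises to a double bond, and the amide carbon-oxygen double bond drops to a single bond.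

At the saddle point the reacting atoms form a ring of three atoms. The hydrogen moves between two carbons that are themselves coming apart.

For somebody who wants to use such a result, the plain questions are these. How high is the barrier? And how much does that number move when the same saddle point, with its neighbouring minima, is evaluated at another level? The stationary points were optimised at B3LYP-D3(BJ)/def2-SVP in the gas phase, and every further level is a single-point evaluation on those structures. As a convention for what comes next, energies are given in electronic energy at B3LYP-D3(BJ)/def2-SVP in the gas phase, unless something else is named, and a barrier is counted from the minimum at the reactant end of the path.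

The shifts come ahead of the barriers, taken one level at a time from the starting level. With the dispersion correction taken off and the basis set kept, the calculation gives that going from B3LYP-D3(BJ)/def2-SVP to B3LYP/def2-SVP//B3LYP-D3(BJ)/def2-SVP, in electronic energy in the gas phase, moves the barrier, counted from the minimum at the reactant end of the path, by 0.3 kcal/mol, which counts as about the same. Next comes a change of both functional and basis set, where the calculation gives that going from B3LYP-D3(BJ)/def2-SVP to M06-2X/def2-TZVP//B3LYP-D3(BJ)/def2-SVP, in electronic energy in the gas phase, moves the barrier, counted from the minimum at the reactant end of the path, by 0.0 kcal/mol, which counts as about the same. For the remaining level the calculation gives that going from B3LYP-D3(BJ)/def2-SVP to ωB97M-V/def2-TZVP//B3LYP-D3(BJ)/def2-SVP, in electronic energy in the gas phase, lowers the barrier, counted from the minimum at the reactant end of the path, by 2.4 kcal/mol.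

Now the barriers themselves, in the same order of levels. According to the calculation, with the saddle point and the minima on both sides kept as optimised at B3LYP-D3(BJ)/def2-SVP, the barrier in electronic energy above the minimum at the reactant end of the path in the gas phase comes to 73.3 kcal/mol at B3LYP-D3(BJ)/def2-SVP, 73.6 kcal/mol at B3LYP/def2-SVP, 73.3 kcal/mol at M06-2X/def2-TZVP and 70.9 kcal/mol at ωB97M-V/def2-TZVP.

What does the ring opening cost or return between the two end points? At the level of the optimisation the calculation gives a reaction energy in electronic energy between the minima at the two ends of the path at B3LYP-D3(BJ)/def2-SVP in the gas phase that comes to 22.7 kcal/mol. The dispersion-free variant yields a reaction energy in electronic energy between the minima at the two ends of the path at B3LYP/def2-SVP//B3LYP-D3(BJ)/def2-SVP in the gas phase that comes to 22.7 kcal/mol. The third level in the series gives a reaction energy in electronic energy between the minima at the two ends of the path at M06-2X/def2-TZVP//B3LYP-D3(BJ)/def2-SVP in the gas phase that comes to 27.4 kcal/mol. The fourth level gives a reaction energy in electronic energy between the minima at the two ends of the path at ωB97M-V/def2-TZVP//B3LYP-D3(BJ)/def2-SVP in the gas phase that comes to 24.4 kcal/mol.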